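In the azimine `CC(=O)[N-:6]/[N+:7](C)=[N:3]/C`, an acetyl group sits on N6, a methyl group on the central atom N7 and a further methyl group on N3. In the alkyne `C[C:2]#[CH:4]`, the inner carbon C2 bears a methyl group and the terminal carbon C4 a hydrogen atom. The product side holds one molecule, `CC(=O)[N:6]1[N:7](C)[N:3](C)[CH:4]=[C:2]1C`. As drawn, from left to right, this step is a 1,3-dipolar cycloaddition of an azimine to an alkyne. Two bonds are new on the product side: N3-C4 forms between the methyl-bearing nitrogen and the terminal alkyne carbon, and N6-C2 forms between the acetyl-bearing nitrogen and the methyl-bearing alkyne carbon. These two bonds close a five-membered ring, which runs through N6, N7, N3, C4 and C2. No bond is gone outright. N3-N7, a double bond in the azimine, drops to a single bond. C4-C2 is a triple bond in the alkyne and a double bond in the product, where it is the one multiple bond of the ring. The azimine carries a formal negative charge on N6 and a formal positive charge on N7; the product is drawn with no formal charge. In the product, each ring nitrogen has three single bonds. All energies are electronic energies in the gas phase; both levels are run on one set of geometries, from B3LYP-D3(BJ)/def2-SVP; reaction energies are differences between the separate, relaxed molecules of the two sides. For this step the calculation gives a reaction energy of -58.4 kcal/mol at B3LYP/def2-SVP and of -66.0 kcal/mol at B3LYP-D3(BJ)/def2-SVP; the shift is -7.6 kcal/mol. Over 413 counted steps of this class, the shift has its median at -8.1 kcal/mol; -9.8 kcal/mol to -6.8 kcal/mol holds eight of ten; this step, one of those counted, lies inside that span. For a further step of this class, the estimate of the reaction energy at B3LYP-D3(BJ)/def2-SVP is the value at B3LYP/def2-SVP less 8.1 kcal/mol, give or take 1.7 kcal/mol, as far as that span reaches from the median; that margin is on the change of level alone. Applied to this step, the rule turns -58.4 kcal/mol into -66.5 kcal/mol (less 8.1 kcal/mol); the calculation at B3LYP-D3(BJ)/def2-SVP has -66.0 kcal/mol; the two values lie 0.5 kcal/mol apart, inside the margin.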